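What can be read off the drawing before any number is asked for? The alkene `C/[CH:8]=[CH:9]\C` carries one methyl group on C8 and one on C9, both on the same side of the double bond. Its partner `[CH:6]#[C:3][N:5]=[O:7]` is a chain of four reacting atoms: O7 is doubly bonded to N5, N5 is joined to C3, and C3 is triply bonded to the terminal C6, which bears only a hydrogen. In the product `C[CH:9]1[CH:6]=[C:3]=[N:5][O:7][CH:8]1C` these six atoms make up a ring. Two bonds form: C9-C6 is a new bond between carbons, and C8-O7 is a new bond from carbon to oxygen. C9-C8 drops to a single bond, and so does N5-O7. N5-C3 rises to a double bond, and the triple bond at the chain's end is drawn as a double bond in the product. At the transition state the reacting atoms form a ring of six atoms.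

What would one expect from this alone? The forecaster reasoned that C6 should be the most electrophilic site of the four-atom chain, because the pull of the nitroso oxygen would be relayed to it through N5 and C3. It expected C9 to reach for C6 while oxygen was still distant, and it expected the oxygen to close the ring only afterwards. The forecaster pictured a path in two stages over one saddle point, with carbon-carbon bonding expected to come before ring closure. The forecaster thought the nitroso alkyne very reactive and the reaction strongly exothermic, so the barrier should be low and the transition state early.

Before any of this can be tested, two conventions have to be fixed. For energies, unless something else is named, an energy here is an electronic energy at B3LYP-D3(BJ)/def2-SVP in the gas phase, and a barrier is counted from the complex of the two partners. For the bonds, by bond order is meant the Wiberg bond order in the IAO basis.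

Where do the two forming contacts stand on the way up? In the calculation, at 26% of the stretch of the path in which the bonds change the electronic energy at B3LYP-D3(BJ)/def2-SVP in the gas phase is 15.7 kcal/mol above the complex of the two partners, with C9-C6 at 2.29 Å (bond order 0.22), C8-O7 at 2.46 Å (0.14). How high is the top? The computed path passes over a 17.0 kcal/mol barrier in electronic energy above the complex of the two partners at B3LYP-D3(BJ)/def2-SVP in the gas phase, and a second functional on the same geometry gives a 22.1 kcal/mol barrier in electronic energy above the complex of the two partners at ωB97M-V/def2-TZVP//B3LYP-D3(BJ)/def2-SVP in the gas phase. On the height, then, the blind forecast of 12.0 kcal/mol for the barrier in electronic energy above the complex of the two partners at B3LYP-D3(BJ)/def2-SVP in the gas phase lies 5.0 kcal/mol under the calculated value.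

Where along the bond changes does that top lie? The blind forecast that the transition state would be early holds: judged by how far the bond changes have come, the transition state is early.

Now the sequence of the two new bonds. The forecast that C9-C6 would change before C8-O7 along the path holds: along the path C8-O7 lags behind C9-C6. Does this lag split the path into separate parts? As to its shape, the forecast that the path would run in two stages does not hold: the path has a single stage.

What remains to be looked at is the product end, with both contacts and the energy there: at 99% of the stretch of the path in which the bonds change the electronic energy at B3LYP-D3(BJ)/def2-SVP in the gas phase is 20.2 kcal/mol below the complex of the two partners, with C9-C6 at 1.53 Å (bond order 0.97), C8-O7 at 1.64 Å (0.84).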